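In `C[N-:6][N+:5]#[C:9]C(F)(F)F` the nitrogen N6 bears a methyl group and a formal negative charge, N5 bears the positive charge, and C9 carries the trifluoromethyl group. In `[CH2:1]=[CH:7]C1CC1` the carbon C7 holds a cyclopropyl ring, while C1 is an unsubstituted methylene end. C9-C7 forms and N6-C1 forms, so a ring closes, and it appears in the product `CN1C[C@H](C2CC2)C(C(F)(F)F)=N1`.

How high would the climb be, judged from the structures alone? The forecaster reasoned that the trifluoromethyl group would make the dipole a good electrophile. It thought that the cyclopropyl group would act as a mild donor, so that the orbital match should be good. The forecaster assumed that the dipole would need only some bending on the way up, and a low barrier was expected. For the reaction energy, the forecaster argued that two pi bonds would be traded for two sigma bonds and that a charge-separated dipole would be relieved, so a strong release of energy was expected.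

A convention comes before any energy: the level is ωB97M-V/def2-TZVP//B3LYP-D3(BJ)/def2-SVP in the gas phase and the energies are given in electronic energy, unless something else is named; a barrier is counted from the separated molecules. For the saddle point, where the reacting atoms form a ring of five, the calculation gives a barrier of 7.7 kcal/mol in electronic energy above the separated molecules at ωB97M-V/def2-TZVP//B3LYP-D3(BJ)/def2-SVP in the gas phase. On the climb, the blind forecast of 11.0 kcal/mol for the barrier in electronic energy above the separated molecules at ωB97M-V/def2-TZVP//B3LYP-D3(BJ)/def2-SVP in the gas phase came out 3.3 kcal/mol too high. The whole step has a reaction energy of -74.0 kcal/mol in electronic energy between the separate, relaxed molecules of the two sides at ωB97M-V/def2-TZVP//B3LYP-D3(BJ)/def2-SVP in the gas phase. The blind forecast of -51.0 kcal/mol for the reaction energy in electronic energy between the separate, relaxed molecules of the two sides at ωB97M-V/def2-TZVP//B3LYP-D3(BJ)/def2-SVP in the gas phase came out 23.0 kcal/mol too high.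

What does the kind of energy do to this number? Going from electronic energy to electronic energy with zero-point energy at B3LYP-D3(BJ)/def2-SVP in the gas phase moves the barrier, counted from the separated molecules, by 0.8 kcal/mol, which counts as about the same. Next, going from electronic energy to enthalpy at B3LYP-D3(BJ)/def2-SVP in the gas phase moves the barrier, counted from the separated molecules, by 0.4 kcal/mol, which counts as about the same. The free energy yields a barrier of 22.5 kcal/mol in free energy (harmonic, 1 atm) above the separated molecules at ωB97M-V/def2-TZVP//B3LYP-D3(BJ)/def2-SVP in the gas phase.

Soft vibrations can be treated in another way. After Grimme, the entropy of each vibration lies between that of a harmonic oscillator and that of a free rotor, closer to the rotor the softer the vibration, while zero-point energy and enthalpy stay harmonic. With this treatment the same saddle point has a barrier of 22.5 kcal/mol in free energy (low modes after Grimme, 1 atm) above the separated molecules at ωB97M-V/def2-TZVP//B3LYP-D3(BJ)/def2-SVP in the gas phase. Changing the standard state leaves a barrier of 20.6 kcal/mol in free energy (low modes after Grimme, 1 M) above the separated molecules at ωB97M-V/def2-TZVP//B3LYP-D3(BJ)/def2-SVP in the gas phase.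

From where is the count taken? The two partners form a complex, and from it the calculation finds a barrier of 11.7 kcal/mol in electronic energy above the complex of the two partners at ωB97M-V/def2-TZVP//B3LYP-D3(BJ)/def2-SVP in the gas phase. In free energy this zero brings a barrier of 14.7 kcal/mol in free energy (harmonic, 1 atm) above the complex of the two partners at ωB97M-V/def2-TZVP//B3LYP-D3(BJ)/def2-SVP in the gas phase.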